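`CC[N:2]=[N+:8]=[N-:1].CC(=O)OCC[C:3]#[CH:7]>>CC[n:2]1[n:8][n:1][cH:7][c:3]1CCOC(C)=O`

`CC[N:2]=[N+:8]=[N-:1].FC(F)(F)C[C:3]#[CH:7]>>CC[n:2]1[n:8][n:1][cH:7][c:3]1CC(F)(F)F`

As drawn, from left to right, either reaction is a 1,3-dipolar cycloaddition of an azide to an alkyne.

One group separates the two alkynes: the acetoxymethyl member carries an acetoxymethyl group where the trifluoromethyl member carries a trifluoromethyl group. In the acetoxymethyl member this group is a methylene joined through oxygen to an acetyl unit; in the trifluoromethyl member it is a carbon bearing three fluorine atoms. In each alkyne the group stands on a methylene, and that methylene stands on C3. The group lies one carbon away from that reacting atom. The alkyne is terminal: C7 carries hydrogen, C3 carries the side chain, and C3-C7 is the triple bond. The partner in both members is ethyl azide, a chain of three nitrogens with the ethyl group on N2, N8 at the centre and N1 at the terminus. Two bonds form, N2-C3 and N1-C7, and none breaks as drawn. Each product is a triazole, a five-membered ring of three nitrogens and two carbons. The ring runs N2, N8, N1, C7, C3; N2 bears the ethyl group, C7 bears hydrogen, and C3 bears the side chain with the changed group at its end.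

No lower barrier is named where the two lie within 1.0 kcal/mol; the geometries come from the gas phase for both media; the kind of energy and the level stay the same throughout: electronic energy, at B3LYP-D3(BJ)/def2-SVP; the two barriers have the same kind of zero: the separated molecules. The acetoxymethyl member comes to a barrier of 12.0 kcal/mol in the gas phase, the trifluoromethyl member to one of 13.3 kcal/mol; between the two lies a gap of 1.3 kcal/mol, the acetoxymethyl member being the lower. In a conductor-like polarizable continuum model of toluene one finds a barrier of 13.2 kcal/mol for the acetoxymethyl member and of 14.2 kcal/mol for the trifluoromethyl member; the gap, 1.0 kcal/mol, is too close to call. Set against the gas phase, the conductor-like model of toluene moves the acetoxymethyl member's barrier by +1.2 kcal/mol and the trifluoromethyl member's by +0.9 kcal/mol; the gap between the two, counted as the trifluoromethyl member's barrier less the acetoxymethyl member's, changes from +1.3 kcal/mol to +1.0 kcal/mol, by 0.3 kcal/mol. For the 697 pairs counted in this class, which 504 reactions make up, 1.1 kcal/mol is the median size of a barrier's move and 0.2 kcal/mol that of a gap's; eight of ten gaps move by 0.5 kcal/mol or less; where the gap is called in the gas phase, in 370 pairs, the order holds in the conductor-like model of toluene in 329, turns in none and is too close to call in 41; this pair is among those counted. As for a further pair of this class, the estimate of the gap in the conductor-like model of toluene is the gap in the gas phase, to within 0.5 kcal/mol in eight cases of ten; a single barrier is another matter: its median move, 1.1 kcal/mol, is at least twice the gap's, 0.2 kcal/mol; none of these numbers says how accurate the continuum model is. For this pair the gap's move is 0.3 kcal/mol: within the 0.5 kcal/mol that covers eight cases of ten; the acetoxymethyl member has the lower barrier in the gas phase; in the conductor-like model of toluene the two are too close to call.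

How often such an estimate holds was counted on some computed cases of the class; for further cases it may hold less often.

Outside that comparison, on the same geometries, the more reliable ωB97M-V/def2-TZVP gives gas-phase barriers of 19.1 kcal/mol for the acetoxymethyl member and 18.9 kcal/mol for the trifluoromethyl member. By those values the two barriers are too close to rank.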